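Which bonds have to be made and broken in `C[C:2]#[N+:3][CH-:7]/[C:10](C)=[C:9](/c1cccnc1)[CH3:5]>>C/[CH:2]=[N:3]/[CH:7]=[C:10](/C)[C:9](c1cccnc1)=[CH2:5]`?

The bond H5-C2 has to form and the bond H5-C5 has to break. As drawn, from left to right, this step is a [1,6] shift of hydrogen from a methyl group, cis to the dipole on the far carbon of the vinyl group, to the nitrile carbon of a C-vinyl nitrile ylide, giving a 2-azatriene.

The left side is one molecule with two formal charges: N3 carries the plus and C7 the minus. C2, the nitrile carbon, holds a methyl group and a triple bond to N3. The vinyl group on C7 has its double bond at C9-C10, with a methyl group on C10. C9 carries a pyridine ring, joined through the ring carbon meta to the ring nitrogen, and also the methyl group of C5, which gives up H5. Counted along the chain from the carbon that loses the hydrogen, C5, C9, C10, C7, N3 and C2 make six atoms, and C2 is the sixth.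

The right side is one molecule with no formal charges and a chain of three double bonds, with N3 inside the chain. The former H5 now stands on C2, which has a double bond to N3 and keeps its methyl group. C5 has become a methylene end with two hydrogens. C5-C9 rises to a double bond, C10-C7 rises to a double bond, and C9-C10 drops to a single bond.

The level is B3LYP-D3(BJ)/def2-SVP in the gas phase, for geometries and harmonic frequencies too; both reaction energies are differences between the reactant and the product, each at its lowest located minimum, product side less reactant side; in this class one molecule becomes another; free energies are for ideal gases at 298.15 K, each species at 1 atm; the entropy term of a correction is minus that temperature times the change of entropy, so a loss of entropy gives it a plus sign. For this step the calculation gives a reaction energy of -21.5 kcal/mol in electronic energy and of -20.2 kcal/mol in free energy: its correction is +1.3 kcal/mol. The number of molecules stays the same, so translation and nearly all rotation carry over: the entropy term alone comes to +1.2 kcal/mol; what is left of the correction, +0.1 kcal/mol, is zero-point energy and thermal enthalpy. Taking every class together, over 17,607 computed steps in which one molecule becomes another, none larger than 26 non-hydrogen atoms, the median of the corrections is +0.1 kcal/mol and four in five fall between -1.6 kcal/mol and +3.1 kcal/mol; a step of an unknown class can go by the rule by the count of molecules: its electronic reaction energy alone, with a margin of 3.0 kcal/mol. The 166 steps counted for this class have their median correction at +2.2 kcal/mol, and four in five of the corrections lie between +1.3 kcal/mol and +3.2 kcal/mol; the step told here stands at the lower end of that range. On a further step of the class the estimate of the reaction energy in free energy is its electronic reaction energy plus 2.2 kcal/mol, with a margin of 1.0 kcal/mol, the greatest distance from the median inside that range; at least four in five of the counted steps lie within it; it is the correction's spread that the margin measures: how accurate the reaction energy is at this level is another matter. This step by the count of molecules: -21.5 kcal/mol unchanged, against -20.2 kcal/mol from the calculation, a gap of 1.3 kcal/mol, inside the count's margin of 3.0 kcal/mol. By the class's rule the estimate is -21.5 kcal/mol plus 2.2 kcal/mol, or -19.3 kcal/mol: a gap of 0.9 kcal/mol to the computed -20.2 kcal/mol, inside that rule's margin of 1.0 kcal/mol; here the class's rule comes nearer.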